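The forecaster could see the drawn structures, the list of bonds that change, and what was asked; it could see no energy, no length and no bond order. The reaction is `O[C:9](=[C:3]=[NH:5])[NH2:7]>>[H]/[N:7]=[C:9](\O)[C:3]#[N:5].[H][H]`. The reactant `[NH:5]=[C:3]=[C:9]([NH2:7])O` carries two nitrogen atoms with hydrogen on them. N7 belongs to the amino group on C9 and bears H7. N5 stands at the far side of the cumulated unit made of C9, C3 and N5, and it bears H5. C9 also holds a hydroxyl group, which is the same on both sides of the equation. On the product side stand two molecules, `[H]/[N:7]=[C:9](\O)[C:3]#[N:5]` and `[H][H]`. Two bonds break, N7-H7 and N5-H5, and one bond forms, H5-H7. In the drawings C9-N7 rises to a double bond, C9-C3 drops to a single bond, and the nitrogen N5 becomes that of a cyano group. The reacting atoms H7, N7, C9, C3, N5 and H5 form a ring of six atoms at the transition state.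

From these drawings the forecaster reasoned toward a costly step. It reasoned that both hydrogens sit on nitrogen and are protic in character, so that no contrast of hydride and proton would help them to combine. The forecaster thought that the unit of C9, C3 and N5 would be close to linear and would have to bend strongly to bring H5 near H7. It argued that two strong bonds from nitrogen to hydrogen would have to stretch before the new bond between the hydrogens could pay anything back. The forecaster judged that a ring of six should be easier to reach than a ring of four, but that the linear cumulene would oppose it. For the geometry it expected the amino bond N7-H7 to be moderately stretched. The bond N5-H5 was expected to be stretched further, because the forecaster thought that the bending at N5 and the developing cyano group would release H5 readily. It also assumed that N5 would lie farther from the place where the two hydrogens meet. With both bonds lengthened and the hydrogen molecule thought to be largely made, the forecaster concluded that the transition state should be late.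

The RGD1 data set gives the saddle point and the energies: electronic energies at B3LYP-D3/TZVP in the gas phase, each side as the set optimised it, each molecule on its own. Ours, on the set's geometries, are the bond orders (Wiberg, IAO basis) and the IAO charges, at B3LYP-D3(BJ)/def2-SVP. The set assigned the saddle point to this reaction with a trained classifier, and it reports no path followed from it at a DFT level.

The geometry of the six-membered ring comes up before the energies. For the amino bond the optimised saddle point has N7-H7 measuring 1.31 Å at the transition state. On this distance, the forecast of 1.35 Å for N7-H7 was 0.04 Å too long, which counts as a hit. At the other nitrogen the same structure shows N5-H5 measuring 1.35 Å. The forecast of 1.50 Å for N5-H5 was 0.15 Å too long, which counts as a hit. Between the two hydrogens the structure has H5-H7 measuring 1.07 Å.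

The bond orders say how much of each change is present in this one picture. For the two breaking bonds, N7-H7 has made 50% of its change in bond order, and N5-H5 has made 45% of its change in bond order. For the forming bond, H5-H7 has made 36% of its change in bond order. The hydrogen molecule is thus less fully made than the forecaster expected. The heavy-atom frame takes part as well, with a C9-N7 bond order of 1.59, a C9-C3 bond order of 1.11 and a C3-N5 bond order of 2.34. As a summary figure, on average the three forming and breaking bonds stand at 44% of their change in bond order. Where the saddle point stands between the two sides is then said plainly: the blind forecast that the transition state would be late does not hold: the saddle point is central.

The energies remain. The two sides of the equation are separated by a reaction energy of 0.2 kcal/mol. The back reaction, in which the hydrogen molecule adds to the cyano compound, meets a 55.9 kcal/mol reverse barrier above the separate products. In the forward direction the calculation finds a barrier above the reactant that comes to 56.1 kcal/mol. Against that value, the blind forecast of 85.0 kcal/mol for the barrier was 28.9 kcal/mol too high.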